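I start from the drawing, `COC(=O)O[C:7](=[CH2:9])[CH-:2][N+:3]#[C:1]C>>COC(=O)O[C:7]1=[CH:2][N:3]=[C:1](C)[CH2:9]1`, and from the bond that has to be made: C1-C9. No bond is drawn as breaking. What else changes in the drawing? C2-C7 rises to a double bond. C7-C9 drops to a single bond. C1-N3 drops to a double bond.

Now the neighbours. C1 carries a methyl group. C7 carries the oxygen of the carbonate group. C9 is a methylene end. C2 bears the formal minus charge and N3 the formal plus charge. The product `COC(=O)OC1=CN=C(C)C1` holds a five-membered ring. As drawn, from left to right, this step is a 1,5-electrocyclisation of a C-vinyl nitrile ylide.

How close do C1 and C9 stand at the saddle point? I take the distance now. The optimised structure shows C1-C9 measuring 2.45 Å at the transition state, against C1-C9 measuring 1.51 Å at the product end of the path.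

Next I want the bonds themselves. By bond order is meant the Wiberg bond order in the IAO basis, by charge the IAO charge, at B3LYP-D3(BJ)/def2-SVP. The new bond stands at a C1-C9 bond order of 0.31 at the transition state. C1-C9 has covered 25% of the way to its product bond order. And the carbon chain? I read a C2-C7 bond order of 1.29 and a C7-C9 bond order of 1.53. Around the nitrogen, I read a C1-N3 bond order of 1.93 and a C2-N3 bond order of 1.39.

Where does that place the saddle point between the two ends? The transition state is early. Does the path pause on the way? The path runs in one stage.

What happens to the charges on the two atoms of the new bond? I take C9, with C9 with a charge of -0.37 e at the reactant end of the path and C9 with a charge of -0.37 e at the transition state. Then I take C1 with a charge of -0.01 e at the reactant end of the path and C1 with a charge of 0.07 e at the transition state.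

Now the height of the climb. Energies are given in electronic energy at M06-2X/def2-TZVP//B3LYP-D3(BJ)/def2-SVP in the gas phase, unless something else is named, and a barrier is counted from the minimum at the reactant end of the path. The calculation gives a barrier of 12.9 kcal/mol in electronic energy above the minimum at the reactant end of the path at M06-2X/def2-TZVP//B3LYP-D3(BJ)/def2-SVP in the gas phase.

Where does the step end? In the calculation it ends with a reaction energy of -46.0 kcal/mol in electronic energy between the minima at the two ends of the path at M06-2X/def2-TZVP//B3LYP-D3(BJ)/def2-SVP in the gas phase.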